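`CC(=O)[C:5]1=[C:2](C)[N:3](C)[C:8](=[O:1])[C:4]1=[O:9]>>CC(=O)[C:5](/[C:2](C)=[N:3]/C)=[C:4]=[O:9].[C-:8]#[O+:1]`

`C[C:2]1=[C:5](Cl)[C:4](=O)[C:8](=[O:1])[N:3]1C>>C/[C:2]([C:5](Cl)=[C:4]=O)=[N:3]\C.[C-:8]#[O+:1]`

As drawn, from left to right, either reaction is a loss of carbon monoxide from a pyrrole-2,3-dione to an imidoylketene.

The two starting materials differ at one spot: the acetyl member carries an acetyl group on C5, and the chloro member carries a chlorine atom there. The rest of the drawing is the same. Each molecule is a five-membered ring of C5, C2, N3, C8 and C4. C2 carries a methyl group and is double-bonded to C5, N3 carries a methyl group, and C8 and C4 are neighbouring ring carbonyl carbons, with O1 on C8. In both members two ring bonds break, N3-C8 and C8-C4, and that cuts C8 out of the ring. No bond forms between new partners. C8 leaves with O1 as carbon monoxide, and C8-O1 rises to a triple bond. What remains is an open chain. N3-C2 rises to a double bond, giving an imine with a methyl group on N3 and one on C2. C5-C2 drops to a single bond. C4-C5 rises to a double bond, and C4 keeps its oxygen, giving the ketene end. The changed group stands on C5, which is an end of neither breaking bond. C5 sits next to C4, an end of C8-C4. In the product the group stays on C5, the ketene carbon bonded to C2.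

Two barriers that lie 1.0 kcal/mol or less apart count as too close to call; every barrier below is an electronic energy in the gas phase; either member's barrier starts from the reactant at its lowest located minimum; each structure is the one optimised at B3LYP-D3(BJ)/def2-SVP, whatever the level of its energy. At B3LYP-D3(BJ)/def2-SVP, the acetyl member has a barrier of 50.4 kcal/mol and the chloro member one of 51.1 kcal/mol; with 0.7 kcal/mol between the two, the barriers are too close to call. At B3LYP-D3(BJ)/def2-TZVP the calculation gives 44.2 kcal/mol for the acetyl member and 46.3 kcal/mol for the chloro member; between the two lies a gap of 2.1 kcal/mol, the acetyl member being the lower. From B3LYP-D3(BJ)/def2-SVP to B3LYP-D3(BJ)/def2-TZVP the acetyl member's barrier moves by -6.2 kcal/mol and the chloro member's by -4.8 kcal/mol; with its sign, as the chloro member's barrier less the acetyl member's, the gap reads +0.7 kcal/mol and then +2.1 kcal/mol: a move of 1.4 kcal/mol. Among 202 counted pairs that 139 reactions of the class form, the median size of a barrier's move is 5.1 kcal/mol, that of a gap's move 0.3 kcal/mol; 0.5 kcal/mol or less holds for eight of ten gaps; of the 139 pairs whose gap is called at B3LYP-D3(BJ)/def2-SVP, the order is kept at B3LYP-D3(BJ)/def2-TZVP by 126, turned round by none and too close to call for 13; this pair is one of those counted. If a further pair of this class is in question, the gap at B3LYP-D3(BJ)/def2-TZVP is usually found within 0.5 kcal/mol of the gap at B3LYP-D3(BJ)/def2-SVP; against a gap's 0.3 kcal/mol, a barrier's own median move is 5.1 kcal/mol: twice as much or more; these numbers leave aside how near either level comes to the truth. Worked on this pair: a move of 1.4 kcal/mol, beyond the 0.5 kcal/mol that eight of ten keep; at B3LYP-D3(BJ)/def2-SVP the two are too close to call; at B3LYP-D3(BJ)/def2-TZVP the acetyl member has the lower barrier.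

How often such an estimate holds was counted on some computed cases of the class; for further cases it may hold less often.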